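`C[C:4]([CH3:8])=[CH:10][CH-:5][N+:6]#[C:2]c1ccc(Cl)cc1>>C[C:4](=[CH2:8])/[CH:10]=[CH:5]\[N:6]=[CH:2]\c1ccc(Cl)cc1`

`C[C:4]([CH3:8])=[CH:10][CH-:5][N+:6]#[C:2]C#N>>C[C:4](=[CH2:8])/[CH:10]=[CH:5]\[N:6]=[CH:2]\C#N`

Taken from left to right as drawn, each of the two reactions is a [1,6] shift of hydrogen from a methyl group, cis to the dipole on the far carbon of the vinyl group, to the nitrile carbon of a C-vinyl nitrile ylide, giving a 2-azatriene.

One hydrogen, H8, stands on a different carbon: in both the 4-chlorophenyl member and the cyano member it sits on C8 on the left-hand side and on C2 on the right-hand side. The left-hand side of each is the ylide. There C4 carries two methyl groups, the carbon of one of them being C8, and a double bond to C10. C10 is joined to C5, which bears the formal minus charge; C5 is joined to N6, which bears the formal plus charge and the triple bond to the nitrile carbon, C2. The right-hand side of each is the product, with no formal charges. Its new bond is H8-C2, and H8-C8 is gone. C8-C4 rises to a double bond, C4-C10 drops to a single bond, and C10-C5 rises to a double bond. The triple bond from nitrogen to the nitrile carbon is a double bond on the right-hand side. The one group that is changed is a 4-chlorophenyl group in the 4-chlorophenyl member and a cyano group in the cyano member. On both sides it sits directly on C2, an atom whose bonds change, at the opposite end of the chain from C8.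

Lower means further towards the negative; at 1.0 kcal/mol or less apart, two reaction energies are too close to call; only the kind of energy changes; level and medium stay B3LYP-D3(BJ)/def2-SVP and the gas phase; right-hand side less left-hand side, taken between the reactant and the product, each at its lowest located minimum: that is either member's reaction energy; neither kind of energy has structures of its own: structures and harmonic frequencies are those of B3LYP-D3(BJ)/def2-SVP; each free energy is that of ideal gases at 1 atm and 298.15 K.

Taken in electronic energy, the reaction energy is -24.9 kcal/mol in the 4-chlorophenyl member's case and -21.4 kcal/mol in the cyano member's; the difference comes to 3.5 kcal/mol, and the lower value belongs to the 4-chlorophenyl member.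

In free energy, -22.1 kcal/mol is computed as the reaction energy of the 4-chlorophenyl member, -19.7 kcal/mol as that of the cyano member: a difference of 2.4 kcal/mol, and the 4-chlorophenyl member lies lower.

The difference, the cyano member's reaction energy less the 4-chlorophenyl member's, is itself a reaction energy: that of a formal exchange, the cyano member's reaction run forwards and the 4-chlorophenyl member's run backwards.

The 4-chlorophenyl member's reaction energy shifts by +2.8 kcal/mol between electronic energy and free energy; the cyano member's shifts by +1.7 kcal/mol; with its sign, the difference is +3.5 kcal/mol before and +2.4 kcal/mol after the change, 1.1 kcal/mol apart.

For this class the count runs over 123 pairs, which draw on 113 reactions: a pair's difference changes by a median of 0.5 kcal/mol, against 2.1 kcal/mol for a reaction energy alone, both as sizes; in eight pairs out of ten the change is 1.0 kcal/mol or less; for the 88 pairs that can be ranked in electronic energy, the ranking in free energy is the same in 78, reversed in none and too close to call in 10; the pairs counted for the class include this pair.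

Looking ahead to the next pair of this class, the difference in free energy can be put equal to the one in electronic energy, a rule that is off by 1.0 kcal/mol or less eight times out of ten; the lower member stays the lower in 78 of 88 pairs that can be ranked; one reaction energy alone shifts by 2.1 kcal/mol in the median, at least double the 0.5 kcal/mol of a difference; what is measured is the change of the kind of energy, not the error of the harmonic treatment.

The rule, applied to this pair, misses by 1.1 kcal/mol, outside the 1.0 kcal/mol allowed; in electronic energy as in free energy, the lower reaction energy belongs to the 4-chlorophenyl member.

How often such an estimate holds was counted on some computed cases of the class; for further cases it may hold less often.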